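`N#CC[N:4]=[N+:3]=[N-:9].CC[C:8](C)=[CH2:6]>>CC[C@:8]1(C)[N:9]=[N:3][N:4](CC#N)[CH2:6]1` Of the three nitrogens of the azide group and the two carbons of the alkene double bond, whose charge changes most on the way to the transition state? As drawn, an azide that bears a cyanomethyl group meets an alkene with a methylene end and a carbon that holds a methyl and an ethyl group. Two bonds form, N4-C6 and N9-C8, and the product is a ring of five atoms. In the naming used below, partner A is `N#CC[N:4]=[N+:3]=[N-:9]`, which bears N3, N4 and N9, and partner B is `[CH2:6]=[C:8](C)CC`, which bears C6 and C8. In the calculation, the reactant end of the path is one complex in which the two partners lie side by side.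

Atom by atom, the IAO charge, at B3LYP-D3(BJ)/def2-SVP, in e at the reactant end of the path, then at the transition state, then at the product end: N4 -0.28, -0.22, -0.12; N3 0.34, 0.18, -0.03; N9 -0.15, -0.15, -0.18; C6 -0.33, -0.26, -0.18; C8 0.04, 0.03, 0.12. Among these atoms, the largest shift toward negative charge among the labelled atoms on the way to the transition state is N3's: 0.16 e. N3 is the middle nitrogen of the azide group, drawn with a formal positive charge between N4 and N9 and drawn neutral in the ring. Most of the shift in charge on the labelled atoms comes after the transition state.

The Wiberg bond orders (IAO basis, at B3LYP-D3(BJ)/def2-SVP) of the bonds that change, again at the reactant end of the path, the transition state and the product end: N4-C6 0.00, 0.31, 0.98; N9-C8 0.00, 0.32, 0.95; N4-N3 1.51, 1.38, 1.11; C6-C8 1.91, 1.54, 0.97; N3-N9 2.34, 2.13, 1.85. At the saddle point of the ring closure, the transition state has a single imaginary frequency of 390i cm-1; of the stretching of the two forming bonds in that mode N9-C8 makes up the largest share, 53%. N9 is the terminal nitrogen of the azide group, and C8 is the alkene carbon with the methyl and ethyl groups. For the shapes that the azide and the alkene take there, to reach its shape at the transition state partner A needs 21.8 kcal/mol of electronic energy and partner B 7.5 kcal/mol at B3LYP-D3(BJ)/def2-SVP in the gas phase: the larger part of the distortion is partner A's. Against that cost the calculation sets an electronic interaction energy of -16.3 kcal/mol between the two distorted partners at the transition state at B3LYP-D3(BJ)/def2-SVP in the gas phase. The Wiberg orders of an atom's own changing bonds, summed at the reactant end of the path, then at the transition state, then at the product end: N3 (N4-N3 and N3-N9): 3.85, 3.51, 2.96, with a value at the transition state that is neither its lowest nor its highest by as much as 0.10. For the closure of N4-C6 and N9-C8 the computed result is a 19.3 kcal/mol barrier in electronic energy above the separated molecules at ωB97M-V/def2-TZVP//B3LYP-D3(BJ)/def2-SVP in the gas phase.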